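When the ring in this step opens, are the two new carbon-carbon bonds already in place? The reaction as drawn is `COC(=O)[c:7]1nc[cH:3][n:1][n:5]1.Br[C:4]#[CH:9]>>COC(=O)[c:7]1nc[cH:3][cH:9][c:4]1Br.[N:1]#[N:5]`. Partner A is `COC(=O)[c:7]1nc[cH:3][n:1][n:5]1`, which bears N1, C3, N5 and C7, and partner B is `[CH:9]#[C:4]Br`, which bears C4 and C9. Partner A is a six-membered ring with three nitrogens and an ester group. The ester group stands on C7, and the bromine of partner B stands on C4, so C7-C4 joins the two carbons that carry substituents. C3 and C9 each carry a hydrogen, and C3-C9 is the other new bond. Two bonds form, then, and two break: C7-N5 and N1-C3. N1 and N5 are already bonded to each other and leave as dinitrogen, and what remains is a new six-membered ring with the ester group and the bromine on neighbouring carbons.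

As drawn, from left to right, this step is a Diels-Alder reaction of a triazine or pyridazine with an alkyne in which dinitrogen leaves in the same kinetic step. From the saddle point the path followed at this level leads down to the aromatic ring and dinitrogen and passes the bicyclic adduct's geometry without stopping at a minimum.

The questions for anyone planning this chemistry are plain. Do the two new bonds start at the same pace? Do C7-N5 and N1-C3 give way alongside them, or only once the new bonds are in place? How high is the climb, and where does it end?

Start with the ring: the path opens with C7-N5 at 1.34 Å at the reactant end of the path and N1-C3 at 1.33 Å. The optimised saddle point has 2.37 Å for C7-C4 and 2.09 Å for C3-C9 and 1.38 Å for C7-N5 and 1.38 Å for N1-C3 at the transition state. Charges are IAO charges and bond orders are Wiberg bond orders in the IAO basis, at B3LYP-D3(BJ)/def2-SVP. Of the new bonds, C3-C9 has covered 27% of the way to its product bond order at the transition state, and C7-C4 has covered 19% of the way to its product bond order. For the ring bonds, C7-N5 has covered 14% of the way to its product bond order, and N1-C3 has covered 17% of the way to its product bond order. The four forming and breaking bonds have made 19% of their change in bond order on average, and the transition state is early.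

As for the sequence, along the path C7-C4 changes before C7-N5, and along the path C3-C9 changes before N1-C3. Along the path C7-N5 and N1-C3 change together, and the path runs in two stages through a single transition state, with no minimum between them.

That leaves the climb. Energies are given in electronic energy at PBE0-D3(BJ)/def2-TZVP//B3LYP-D3(BJ)/def2-SVP in the gas phase, unless something else is named, and a barrier is counted from the separated molecules. The calculation puts the step at a barrier of 19.0 kcal/mol in electronic energy above the separated molecules at PBE0-D3(BJ)/def2-TZVP//B3LYP-D3(BJ)/def2-SVP in the gas phase.

Which pair of frontier orbitals lies closer across the two partners? The gap from the HOMO of partner B to the LUMO of partner A at B3LYP-D3(BJ)/def2-SVP, 4.9 eV, is smaller than the gap from the HOMO of partner A to the LUMO of partner B at B3LYP-D3(BJ)/def2-SVP, 6.8 eV. What does bending the partners cost, and what comes back from their contact? The 18.8 kcal/mol of electronic energy to distort partner A, the 15.1 kcal/mol of electronic energy to distort partner B and the electronic interaction energy of -14.8 kcal/mol between them add up to the barrier of 19.1 kcal/mol in electronic energy above the separated molecules at B3LYP-D3(BJ)/def2-SVP in the gas phase.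

The step ends at a reaction energy of -106.2 kcal/mol in electronic energy between the separate, relaxed molecules of the two sides at PBE0-D3(BJ)/def2-TZVP//B3LYP-D3(BJ)/def2-SVP in the gas phase.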